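Notes to later me, ring of the step: in `[N-:6]=[N+:4]=[O:2].CC(=O)C1=CC(=O)[CH:5]=[CH:8]C1=O>>CC(=O)C1=CC(=O)[C@H:5]2[N:6]=[N:4][O:2][C@H:8]2C1=O` the reacting atoms form a ring of five atoms at the transition state, and those atoms are O2, N4, N6, C5 and C8.

Go round it one partner at a time. The left partner is nitrous oxide, an unbranched chain of three atoms. O2 is drawn double-bonded to N4, and N4 double-bonded to N6, with a formal minus on N6 and a formal plus on N4. The right partner is a benzoquinone with an acetyl group: a six-membered ring with two ring carbonyls and two ring double bonds. One of those double bonds joins the acetyl-bearing carbon to a ring CH. That one stays as drawn. The other joins C5 and C8, two ring CH carbons with one hydrogen each.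

The two ends of that double bond differ. C8 is attached to the ring carbonyl that sits next to the acetyl-bearing carbon. C5 is attached to the other ring carbonyl. The reaction as drawn puts O2 on C8 and N6 on C5, so the two ends of the chain reach the two ends of the double bond, and N4 gains no new neighbour.

Now the bonds. O2-C8 forms and N6-C5 forms. O2-N4 drops to a single bond, and so does C8-C5. N6-N4 is drawn double on both sides of the arrow. The formal charges are gone in the product, a neutral molecule. Its new five-membered ring runs C5, N6, N4, O2, C8 and shares the C8-C5 edge with the six-membered ring. The acetyl group and both ring carbonyls come through as drawn.

So how high is the pass between these two sides?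

Energies are electronic, at B3LYP-D3(BJ)/def2-SVP; the barrier is counted from the complex of the two partners; each number in a solvent rests on single points at the gas-phase geometries and is set against the gas phase; 0.5 kcal/mol or less counts as about the same. For this step the calculation gives a barrier of 31.0 kcal/mol in the gas phase. For acetonitrile, the conductor-like model lowers the barrier by 0.4 kcal/mol; SMD lowers it by 1.3 kcal/mol: the first counts as about the same as in the gas phase. For toluene, the conductor-like model lowers the barrier by 0.2 kcal/mol; SMD lowers it by 0.6 kcal/mol: the first counts as about the same as in the gas phase. In the conductor-like model the barrier comes out about the same in acetonitrile and in toluene: 0.2 kcal/mol apart. By charge is meant the IAO charge. The labelled atoms are O2, N4 and N6 of the nitrous oxide chain and C5 and C8 of the quinone ring, where O2-C8 and N6-C5 form and O2-N4 and C8-C5 each drop to a single bond. Signs aside, the labelled atoms bear 0.28 e less charge at the transition state than at the reactant end of the path. In every 100 steps computed alike whose labelled atoms bear over 0.10 e less charge, signs aside, at the transition state, acetonitrile in the conductor-like model lowers the barrier in 31, raises it in 32 and leaves it about the same in 37: this step belongs to the 37 with about the same barrier; in SMD acetonitrile lowers this step's barrier.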